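At the reactant end of the path stand two separate molecules, `C[Si](C)(C)[c:1]1[cH:6][cH:2][cH:5]oc1=O` and `[CH:7]#[CH:9]`. The ring molecule is a six-membered lactone. Its ring oxygen is bonded to C5 and to the carbonyl carbon, and the carbonyl carbon is bonded to C1, which carries the trimethylsilyl group. Read around the ring from C1, the remaining carbons run C6, C2, C5, with double bonds drawn at C1-C6 and C2-C5 and a single bond drawn at C6-C2. The partner is acetylene, whose two carbons, C7 and C9, are joined by a triple bond. The overall change is `C[Si](C)(C)[c:1]1c(=O)o[cH:5][cH:2][cH:6]1.[CH:7]#[CH:9]>>C[Si](C)(C)[C@:1]12C(=O)O[C@H:5]([CH:2]=[CH:6]1)[CH:9]=[CH:7]2`.

Two bonds must form: C1-C7 and C5-C9. Each of them joins an end of the four-carbon stretch of the ring to one acetylene carbon, so a bridged skeleton results, `C[Si](C)(C)[C@:1]12[CH:6]=[CH:2][C@H:5]([CH:9]=[CH:7]1)OC2=O`. In it, C1 and C5 are the bridgeheads, and three bridges of two atoms each link them: the carbonyl carbon with the ring oxygen, C6 with C2, and C7 with C9. Within the ring, C6-C2 rises to a double bond, while C1-C6 and C2-C5 each drop to a single bond. The triple bond C7-C9 drops to a double bond. The carbonyl group and the trimethylsilyl group stay attached as drawn.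

Three questions are open. How high is the barrier? Where along the path does the transition state lie? And do C1-C7 and C5-C9 form together, or one after the other?

Barriers are counted from the complex of the two partners; unless something else is named they are given in electronic energy, in the gas phase, at B3LYP-D3(BJ)/def2-SVP. In addition, bond orders are Wiberg bond orders in the IAO basis. Along the path, the distances to watch are those between the atom pairs that end up bonded, C1 with C7 and C5 with C9. 2% into the stretch of the path in which the bonds change, the electronic energy at B3LYP-D3(BJ)/def2-SVP in the gas phase stands at 12.1 kcal/mol above the complex of the two partners; C1-C7 is 2.67 Å long (bond order 0.05), C5-C9 is 2.60 Å long (0.06).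

The summit of the energy profile is the next place to look at. The transition state lies at 41% of the stretch of the path in which the bonds change, and judged by how far the bond changes have come, the transition state is early. Crossing this saddle point requires a barrier in electronic energy above the complex of the two partners at B3LYP-D3(BJ)/def2-SVP in the gas phase that comes to 24.5 kcal/mol, and beside it stands a barrier in electronic energy above the complex of the two partners at ωB97M-V/def2-TZVP//B3LYP-D3(BJ)/def2-SVP in the gas phase that comes to 27.7 kcal/mol.

The progress of each new bond comes next. C1-C7 reaches half of its change at 54% of the stretch of the path in which the bonds change, and C5-C9 reaches half of its change at 47% of that stretch. Along the path the bonds change in one stage.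

The remaining place to look at lies at the product end of the stretch, with the same two atom pairs between the former ring and the former acetylene. 96% into the stretch of the path in which the bonds change, the electronic energy at B3LYP-D3(BJ)/def2-SVP in the gas phase stands at 17.7 kcal/mol below the complex of the two partners; C1-C7 is 1.75 Å long (bond order 0.88), C5-C9 is 1.56 Å long (0.96).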